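What sits where? Both members are drawn on a five-membered carbon ring. In `C[Si:6](C)(C)[C@@H:9]1[CH:7]=[CH:3][CH:4]=[C:1]1F` and in `CC(=O)[C:1]1=[CH:4][CH:3]=[CH:7][C@H:9]1[Si:6](C)(C)C`, C9 carries a hydrogen and the trimethylsilyl group, whose silicon is Si6. Its ring neighbour C1 carries the group that varies: fluorine in the fluoro member, acetyl in the acetyl member.

What has to happen? In the same step, Si6-C9 breaks and Si6-C1 forms, so the trimethylsilyl group moves from C9 to C1. C1-C4 and C3-C7 drop to a single bond, and C9-C7 and C4-C3 rise to a double bond. The varied group therefore stands on an atom that gains a bond.

What would this change do to the barrier? The forecaster pictured silicon bridging C9 and C1 at the transition state. It reasoned that silicon would carry positive charge and the ring carbons negative charge. It reasoned that C1 would take a share of that negative charge. The acetyl group was thought to spread this charge onto its oxygen. Fluorine should help less, since its lone pairs would repel the filled orbital of the ring. The forecaster expected the acetyl member to have the lower barrier. It judged how wide the gap between the two barriers would be.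

Unless something else is named, an energy here is an electronic energy at ωB97M-V/def2-TZVP on geometries from B3LYP-D3(BJ)/def2-SVP in the gas phase, and a barrier is counted from the reactant at its lowest located minimum. The blind forecast that the acetyl member would have the lower barrier holds: the barrier in electronic energy above the reactant at its lowest located minimum at ωB97M-V/def2-TZVP//B3LYP-D3(BJ)/def2-SVP in the gas phase for the acetyl member, 13.2 kcal/mol, is lower than that for the fluoro member, 18.8 kcal/mol. As to the width of the gap, the blind forecast of 3.0 kcal/mol for the gap by which the acetyl member would lie below the other, both barriers taken in electronic energy above the reactant at its lowest located minimum at ωB97M-V/def2-TZVP//B3LYP-D3(BJ)/def2-SVP in the gas phase, came out 2.6 kcal/mol too small. From one member to the other, the barrier in electronic energy above the reactant at its lowest located minimum at ωB97M-V/def2-TZVP//B3LYP-D3(BJ)/def2-SVP in the gas phase of the acetyl member lies 5.6 kcal/mol below that of the fluoro member.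

Now the two transition states. The charges are IAO charges and the bond orders are of Wiberg's kind, in the IAO basis, at B3LYP-D3(BJ)/def2-SVP. Si6-C1 forms at the carbon that carries the varied group, and Si6-C9 breaks at its neighbour. How far has each bond come? In the calculation, the two members are about the same in the share of its change in bond order that Si6-C1 has made and the share of its change in bond order that Si6-C9 has made, all at the transition state. As for the place of the saddle point on the path, the transition state is central in both members.

What charges sit on the reacting atoms? At C1, the carbon that carries the varied group, the charge on C1 at the transition state of the fluoro member, 0.19 e, is more positive than that at the transition state of the acetyl member, -0.15 e. At C9, the charge on C9 at the transition state of the fluoro member, -0.26 e, is more negative than that at the transition state of the acetyl member, -0.23 e. The silicon shows 1.13 e on Si6 at the transition state of the fluoro member, beside 1.15 e on Si6 at the transition state of the acetyl member.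

Where does the step end? As computed, the reaction energy in electronic energy between the separate, relaxed molecules of the two sides at ωB97M-V/def2-TZVP//B3LYP-D3(BJ)/def2-SVP in the gas phase for the fluoro member, 8.0 kcal/mol, is higher than that for the acetyl member, 3.2 kcal/mol.

What do the barriers come to at the level used for the geometries? The barrier in electronic energy above the reactant at its lowest located minimum at B3LYP-D3(BJ)/def2-SVP in the gas phase for the acetyl member, 15.6 kcal/mol, is lower than that for the fluoro member, 20.2 kcal/mol.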